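I begin with what the drawings show. One reactant is `C[C:2](C)=[C:1](O)[CH3:7]`. C1 bears a hydroxyl group and the methyl carbon C7, and it is double-bonded to C2. C2 bears two methyl groups. H7 is one of the hydrogens on C7. The other reactant is `C[C:9](C)=[CH2:6]`. C9 bears two methyl groups and is double-bonded to the methylene carbon C6. The product is a single molecule, `C[C:9](C)([CH3:6])[C:2](C)(C)[C:1](O)=[CH2:7]`.

Now I list the changes. C2-C9 forms, and it joins two carbons that each bear two methyl groups. C6-H7 forms, so C6 becomes a methyl carbon in the product. C7-H7 breaks. C2-C1 drops to a single bond. C9-C6 drops to a single bond. C1-C7 rises to a double bond, so the product keeps a hydroxyl group on a double-bonded carbon, now with C7 as the methylene carbon.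

I count the reacting atoms: C2, C1, C7, H7, C6, C9. They form a ring of six atoms at the transition state. One hydrogen changes carbon and one carbon-carbon bond is made across that ring.

My questions are these. How long are the three forming and breaking bonds at the saddle point? Which of them has come furthest? Does the saddle point look like the reactants or like the product? How high is the barrier?

The saddle point and the energies are the RGD1 data set's: electronic energies at B3LYP-D3/TZVP in the gas phase, each side as the set optimised it, each molecule on its own. The set assigned the saddle point to this reaction with a trained classifier and reports no path followed from it at a DFT level. Bond orders (Wiberg, IAO basis) and IAO charges are ours, at B3LYP-D3(BJ)/def2-SVP on the set's geometries.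

Lengths are my opening question. The optimised saddle point has C6-H7 at 1.31 Å and C2-C9 at 2.52 Å and C7-H7 at 1.50 Å at the transition state. Next I ask what bond orders belong to the two new bonds. Here the bond order of C6-H7 at the transition state, 0.55, is larger than that of C2-C9, 0.30. I turn these into shares of change: C6-H7 has made 57% of its change in bond order at the transition state, and C2-C9 has made 33% of its change in bond order. For the breaking bond, C7-H7 has made 61% of its change in bond order.

How do the hydrogen's two bonds compare? C7-H7 and C6-H7 are about equally far along at the transition state. And against the carbon-carbon bond? C7-H7 is further along than C2-C9 at the transition state. As a single measure of evenness the calculation finds a synchronicity of 0.82 at the transition state.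

Where does the saddle point sit between the two sides? The three forming and breaking bonds have made 50% of their change in bond order on average at the transition state, and the transition state is central.

Now the energies. The climb comes out as a barrier above the separate reactants that comes to 36.4 kcal/mol. Next comes a reaction energy that comes to -12.6 kcal/mol. For the way back there is a 49.0 kcal/mol reverse barrier above the product.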